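`O=[C:2]([OH:9])[CH:3](O)[C:8]#[CH:7]`

Two bonds have to break and one has to be made. O9-H9 breaks, C3-C2 breaks, and C7-H9 forms. The starting acid is `C#CC(O)C(=O)O`, with labels `O=[C:2]([OH:9])[CH:3](O)[C:8]#[CH:7]`.

Where do the reacting atoms sit? C3 carries a hydroxyl group, the carboxyl carbon C2 and the alkyne carbon C8. C8 is triply bonded to the terminal carbon C7. The acid proton H9 stands on O9, and O9 is bonded to C2.

What follows for the remaining bonds? Once H9 has gone to C7 and C2 has left C3, the drawn structures show that C2-O9 rises to a double bond, C3-C8 rises to a double bond, and C8-C7 drops to a double bond. The products are the hydroxy allene `C=C=CO` and carbon dioxide, `O=C=O`.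

What shape does the saddle point take? The chain runs from H9 over O9, C2, C3 and C8 to C7, and the new bond joins its two ends. At the saddle point the reacting atoms form a ring of six atoms.

How are the energies counted? In what follows, barriers are counted from the minimum at the reactant end of the path; unless something else is named they are given in electronic energy, in the gas phase, at B3LYP-D3(BJ)/def2-SVP. The saddle point and the minima on both sides of it were optimised at that level, and every other level is a single point on those structures.

How high is the barrier at the geometry's own level? The calculation gives a 32.1 kcal/mol barrier in electronic energy above the minimum at the reactant end of the path at B3LYP-D3(BJ)/def2-SVP in the gas phase.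

What does the same functional give once its dispersion term is taken away? The calculation gives a 32.6 kcal/mol barrier in electronic energy above the minimum at the reactant end of the path at B3LYP/def2-SVP//B3LYP-D3(BJ)/def2-SVP in the gas phase. As for the term itself, at B3LYP-D3(BJ)/def2-SVP, in electronic energy, the D3(BJ) dispersion term moves the barrier, counted from the minimum at the reactant end of the path, by 0.5 kcal/mol, which counts as about the same.

What do the two other functionals give, each with the other basis set? For one of them the calculation gives a 39.0 kcal/mol barrier in electronic energy above the minimum at the reactant end of the path at M06-2X/def2-TZVP//B3LYP-D3(BJ)/def2-SVP in the gas phase. For the other it gives a 38.6 kcal/mol barrier in electronic energy above the minimum at the reactant end of the path at ωB97M-V/def2-TZVP//B3LYP-D3(BJ)/def2-SVP in the gas phase.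

What separates the two ends of the path? At the geometry's own level the calculation gives a reaction energy of -16.9 kcal/mol in electronic energy between the minima at the two ends of the path at B3LYP-D3(BJ)/def2-SVP in the gas phase. The dispersion-free single points give a reaction energy of -17.9 kcal/mol in electronic energy between the minima at the two ends of the path at B3LYP/def2-SVP//B3LYP-D3(BJ)/def2-SVP in the gas phase. The next functional gives a reaction energy of -12.2 kcal/mol in electronic energy between the minima at the two ends of the path at M06-2X/def2-TZVP//B3LYP-D3(BJ)/def2-SVP in the gas phase. The remaining one gives a reaction energy of -13.0 kcal/mol in electronic energy between the minima at the two ends of the path at ωB97M-V/def2-TZVP//B3LYP-D3(BJ)/def2-SVP in the gas phase.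

How far does the barrier move against the geometry's own level? According to the calculation, going from B3LYP-D3(BJ)/def2-SVP to M06-2X/def2-TZVP//B3LYP-D3(BJ)/def2-SVP, in electronic energy in the gas phase, raises the barrier, counted from the minimum at the reactant end of the path, by 6.9 kcal/mol. In the same way, going from B3LYP-D3(BJ)/def2-SVP to ωB97M-V/def2-TZVP//B3LYP-D3(BJ)/def2-SVP, in electronic energy in the gas phase, raises the barrier, counted from the minimum at the reactant end of the path, by 6.5 kcal/mol.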